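`C/[N:1]=[N+:9](\C)[N-:4]C(=O)C(F)(F)F.CO/[CH:2]=[CH:3]/C`

Which bonds have to be made and which broken between N1, N4, C2 and C3 in `C/[N:1]=[N+:9](\C)[N-:4]C(=O)C(F)(F)F.CO/[CH:2]=[CH:3]/C>>CO[C@H:2]1[N:4](C(=O)C(F)(F)F)[N:9](C)[N:1](C)[C@@H:3]1C`? As drawn, from left to right, this step is a 1,3-dipolar cycloaddition of an azimine to an alkene.

What is new on the product side, and what is gone? Two bonds are new. N1-C3 forms, and N4-C2 forms. No atom leaves either molecule. N1-N9 drops to a single bond, and C3-C2 drops to a single bond.

What are the two molecules on the left? The azimine `C/[N:1]=[N+:9](\C)[N-:4]C(=O)C(F)(F)F` is an open chain of three nitrogens, N1, N9 and N4. N1 carries a methyl group and is double-bonded to N9. N9 carries another methyl group and a formal positive charge, and the two methyl groups are drawn cis across that double bond. N4 carries a formal negative charge and a trifluoroacetyl group. The alkene `C/[CH:3]=[CH:2]/OC` has one hydrogen on each of its two carbons. C2 also carries a methoxy group and C3 a methyl group, and these two groups are drawn trans across the double bond.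

What stands on the right? The product `CO[C@@H:2]1[C@@H:3](C)[N:1](C)[N:9](C)[N:4]1C(=O)C(F)(F)F` is one neutral molecule built on a saturated five-membered ring, which runs N1, N9, N4, C2, C3. C2 is now bonded to the methoxy oxygen and to N4, and C3 to its methyl group and to N1. The formal charges on N9 and N4 are gone, and each of the three nitrogens has three single bonds, with the trifluoroacetyl group making N4 an amide nitrogen. C2 and C3 are stereocentres as drawn.

Each reaction energy is taken between the separate, relaxed molecules of the two sides; the geometries come from B3LYP-D3(BJ)/def2-SVP and stay the same at both levels; the energies are electronic, in the gas phase. This step's reaction energy is -45.0 kcal/mol at B3LYP-D3(BJ)/def2-SVP and -35.0 kcal/mol at B3LYP-D3(BJ)/def2-TZVP: a shift of +10.0 kcal/mol. In this class, with 232 steps counted, the shift has a median of +10.0 kcal/mol, eight of ten from +8.5 kcal/mol to +11.5 kcal/mol; among those counted, this step lies inside that span. For a further step in this class, the estimate of the reaction energy at B3LYP-D3(BJ)/def2-TZVP is the value at B3LYP-D3(BJ)/def2-SVP plus 10.0 kcal/mol; 1.5 kcal/mol is the margin, that span's farthest reach from its median; that margin is on the change of level alone. On this step -45.0 kcal/mol plus 10.0 kcal/mol gives -35.0 kcal/mol, which is the value computed at B3LYP-D3(BJ)/def2-TZVP to the tenth. With the geometries unchanged, a better level, ωB97M-V/def2-TZVP, gives this step a reaction energy of -47.6 kcal/mol.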